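`Cn1c(=O)n([CH2:3][C:4]([N:2]2[CH2:1]C[CH2:6]2)=[O:5])c2cc(-c3ccc(C(F)F)s3)cnc21` behind both geometries and energies stands the neural network potential OrbMol v2. I start at the far end of the drawing, at the difluoromethyl group. It sits on a thiophene ring. The sulfur of that ring lies between the carbon bearing the difluoromethyl group and the carbon bearing the next ring. That next ring is a pyridine. The pyridine is fused to a cyclic urea. The pyridine nitrogen stands beside the fusion carbon that carries the methylated urea nitrogen. I cross the urea to its other nitrogen. That nitrogen holds the methylene C3. From C3 I step to the carbonyl carbon C4, which carries O5. C4 is bonded to N2, and here the walk ends. The motion is a turn around the carbon-nitrogen bond in a tertiary amide. N2 belongs to an azetidine ring. C1 and C6 are both bonded to N2, and one unlabelled methylene bridges them at the back of the ring. So C4 carries O5 and C3, while N2 carries C1 and C6.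

The drawing leaves questions. Which ring carbon faces O5 at each end? Where do C1 and C6 go at the saddle point? How far does C4-N2 stretch on the way over? Does N2 fold into a pyramid there? Do the other bonds at C4 respond? How much energy does the turn cost? Which end lies lower?

I begin with the ends. Before the turn C1 stands on the side of O5, and after the turn C6 does. The drawing makes C1 and C6 equivalent: the two ends differ only in how the rest is folded.

Now I follow the torsions through the three points. The torsion angle O5-C4-N2-C6 moves from about 160° through 51° at the saddle to about 15°. The torsion angle O5-C4-N2-C1 reads -51° at the transition state, against about 15° before the turn and about 160° after the turn. At the transition state C1 and C6 straddle the carbonyl plane and lean toward O5.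

Next come the bond on the axis and the atom at its end. C4-N2 goes from 1.35 Å before the turn to 1.43 Å in the transition structure and to 1.35 Å after the turn. The angle sum at N2 goes from 354° before the turn to about 320° at the transition state and to 354° after the turn. OrbMol v2 was built to copy ωB97M-V/def2-TZVPD. I check the remaining bonds at C4. C4-O5 runs from 1.22 Å through 1.20 Å at the transition state to 1.22 Å. C4-C3 moves from 1.53 Å through 1.52 Å at the saddle to 1.53 Å.

Now I turn to the energies. The measure is gas-phase electronic energy, from the starting minimum. The turn costs a barrier of 15.6 kcal/mol. The path was traced from a single initial conformer. The end minus the start is 0.0 kcal/mol, too little to call one the lower. Only one of the two ways over the top was calculated.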